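`C[C:8]#[N+:6][O-:4].[CH2:2]=[S:3]`

How much does the group on C2 matter to the climb when `CC#[N+][O-]` adds across a carbon-sulfur double bond?

What do the four members share? The hydrogen member is drawn as `C[C:8]#[N+:6][O-:4].[CH2:2]=[S:3]>>C[C:8]1=[N:6][O:4][CH2:2][S:3]1`. The molecule with the triple bond carries a methyl group on C8, a positive charge on N6 and a negative charge on O4, and these three atoms lie in a chain. The partner brings C2 and S3, joined by a double bond. Two bonds form in the same step: C8-S3 forms between the carbon of that chain and the sulfur, and O4-C2 forms between the oxygen of that chain and C2. C8-N6 drops to a double bond, and S3-C2 drops to a single bond. At the transition state the reacting atoms form a ring of five atoms. The product as drawn is neutral and keeps that ring, with C8 bonded to N6 and S3, and C2 bonded to O4 and S3.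

What differs, and where does it sit? The partners are `[CH2:2]=[S:3]`, `COC[CH:2]=[S:3]`, `[S:3]=[CH:2]c1ncco1` and `C[CH:2]=[S:3]`. The molecule with the triple bond is the same throughout. The varied group stands directly on C2, a reacting atom, and the same labels serve in all four members. In the hydrogen member C2 carries two hydrogens and no other group. In the methyl and methoxymethyl members C2 carries a saturated carbon, and in the methoxymethyl member that carbon bears an oxygen with a methyl group on it. In the oxazol-2-yl member C2 carries a carbon of a ring of five atoms that holds one oxygen and one nitrogen, and the bonded carbon lies between those two atoms. As drawn, then, the members fall into three groups: a bare hydrogen, a saturated carbon group, and a ring. In the products of the three substituted members, C2 has four different neighbours.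

How high is the climb from the separate molecules to the transition state? A word on the energies comes here: barriers are counted from the separated molecules; unless something else is named they are given in electronic energy, in the gas phase, at ωB97M-V/def2-TZVP//B3LYP-D3(BJ)/def2-SVP. In rising order of the barrier in electronic energy above the separated molecules at ωB97M-V/def2-TZVP//B3LYP-D3(BJ)/def2-SVP in the gas phase: the hydrogen member, 0.9 kcal/mol; the methoxymethyl member, 2.0 kcal/mol, and the methyl member, 2.6 kcal/mol, and the oxazol-2-yl member, 2.7 kcal/mol, about the same. The whole series covers a range of 1.8 kcal/mol between the lowest and the highest value of the barrier in electronic energy above the separated molecules at ωB97M-V/def2-TZVP//B3LYP-D3(BJ)/def2-SVP in the gas phase in the series.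

Does the energy of the whole reaction change from member to member along with the barrier? All four members close the same ring from the same kinds of atoms, and the group on C2 is what separates them. In rising order of the reaction energy in electronic energy between the separate, relaxed molecules of the two sides at ωB97M-V/def2-TZVP//B3LYP-D3(BJ)/def2-SVP in the gas phase: the hydrogen member, -50.2 kcal/mol, and the methoxymethyl member, -50.0 kcal/mol, about the same; the methyl member, -48.8 kcal/mol; the oxazol-2-yl member, -45.0 kcal/mol.

Next comes the geometry of the transition state. The distance to look at is C8-S3, the link between the sulfur of the partner and the carbon of the chain. How long is it in each member? In rising order of the length of C8-S3 at the transition state: the oxazol-2-yl member, 2.37 Å; the methoxymethyl member, 2.48 Å, and the methyl member, 2.48 Å, and the hydrogen member, 2.49 Å, about the same.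

How far have the new bonds come at that point? The measure needs a definition: the charges are IAO charges and the bond orders are of Wiberg's kind, in the IAO basis, at B3LYP-D3(BJ)/def2-SVP. The transition state is early in all four members. In rising order of the share of its change in bond order that C8-S3 has made at the transition state: the hydrogen member, 23%, and the methoxymethyl member, 24%, and the methyl member, 24%, about the same; the oxazol-2-yl member, 30%. The other new bond, O4-C2, links the oxygen of the chain to the carbon that bears the varied group. O4-C2 has made 23% of its change in bond order at the transition state of the hydrogen member, and O4-C2 has made 23% of its change in bond order at the transition state of the methoxymethyl member. O4-C2 has made 20% of its change in bond order at the transition state of the oxazol-2-yl member, and O4-C2 has made 25% of its change in bond order at the transition state of the methyl member.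

Do the two new bonds keep pace inside a single member? At the transition state of the hydrogen member, O4-C2 and C8-S3 are about equally far along, and at the transition state of the methyl member, O4-C2 and C8-S3 are about equally far along. C8-S3 and O4-C2 are about equally far along at the transition state of the methoxymethyl member.

What charge do the reacting atoms carry at the transition state? S3 and C2 are the two ends of the double bond in the partner, and the varied group stands on one of them. In rising order of the charge on S3 at the transition state: the methoxymethyl member, -0.10 e, and the methyl member, -0.10 e, about the same; the hydrogen member, -0.07 e; the oxazol-2-yl member, 0.00 e. In rising order of the charge on C2 at the transition state: the hydrogen member, -0.32 e; the oxazol-2-yl member, -0.23 e; the methoxymethyl member, -0.18 e; the methyl member, -0.15 e.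

And the two ends of the chain, which face those atoms across the forming ring? For the oxygen end, the calculation has O4 with a charge of -0.30 e at the transition state of the hydrogen member and O4 with a charge of -0.33 e at the transition state of the methoxymethyl member. The remaining two members show O4 with a charge of -0.31 e at the transition state of the oxazol-2-yl member and O4 with a charge of -0.32 e at the transition state of the methyl member. The carbon end appears as C8 with a charge of 0.06 e at the transition state of the hydrogen member and C8 with a charge of 0.06 e at the transition state of the methoxymethyl member. The optimised structures of the remaining two members have C8 with a charge of 0.05 e at the transition state of the oxazol-2-yl member and C8 with a charge of 0.06 e at the transition state of the methyl member.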